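`C[C:5]1(C)[CH2:3][N:7](c2cccc([N+](=O)[O-])c2)[C:9]1=O>>C[C:5](C)=[CH2:3].O=[N+]([O-])c1cccc([N:7]=[C:9]=O)c1`

`COc1ccc([N:7]2[CH2:3][C:5](C)(C)[C:9]2=O)cc1>>COc1ccc([N:7]=[C:9]=O)cc1.C[C:5](C)=[CH2:3]`

Read from left to right, both reactions drawn here are of one class: each is a [2+2] cycloreversion of a beta-lactam to an alkene and an isocyanate.

The 3-nitrophenyl member and the 4-methoxyphenyl member start from the same four-membered ring of three carbons and one nitrogen, a cyclic amide. Walk round it and the atoms come in this order: N7 is bonded to the carbonyl carbon C9, C9 to the quaternary carbon C5, C5 to the methylene carbon C3, and C3 to N7. C5 carries two methyl groups, and C9 carries the carbonyl oxygen. Two bonds break in both reactions, C5-C9 and C3-N7, and they are the opposite sides of the ring. C5-C3 rises to a double bond. N7-C9 rises to a double bond as well.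

The one group that differs is the aryl group on N7, and N7 is itself a reacting atom. In the 3-nitrophenyl member, this group is a benzene ring with a nitro group meta to N7. In the 4-methoxyphenyl member, it is a benzene ring with a methoxy group para to N7. The nitro and methoxy groups themselves stand further off, out on the aryl ring.

Each reaction gives two molecules. C5 and C3 end up in the alkene, which has both methyl groups on C5 and a methylene end at C3, and this alkene is the same for both members. N7 and C9 end up in the aryl isocyanate, which keeps the oxygen on C9 and the aryl group on N7.

All barriers here come from one level, B3LYP-D3(BJ)/def2-SVP, in the gas phase; one set of geometries, from B3LYP-D3(BJ)/def2-SVP, serves both kinds of energy, and the harmonic frequencies come from there too; for either member a barrier is the height above the reactant at its lowest located minimum; no lower barrier is named where the two lie within 1.0 kcal/mol; the free energies are for 298.15 K, each molecule taken as an ideal gas at 1 atm.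

The 3-nitrophenyl member's barrier stands at 57.1 kcal/mol and the 4-methoxyphenyl member's at 55.3 kcal/mol in electronic energy, a gap of 1.8 kcal/mol with the 4-methoxyphenyl member as the lower.

The barriers in free energy are 52.9 kcal/mol for the 3-nitrophenyl member and 52.5 kcal/mol for the 4-methoxyphenyl member: the two lie 0.4 kcal/mol apart, too close to call.

Between electronic energy and free energy the two barriers move by -4.2 kcal/mol (the 3-nitrophenyl member) and -2.8 kcal/mol (the 4-methoxyphenyl member); the gap between the two, counted as the 4-methoxyphenyl member's barrier less the 3-nitrophenyl member's, changes from -1.8 kcal/mol to -0.4 kcal/mol, by 1.4 kcal/mol.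

Across 41 counted pairs of 32 reactions in this class, the sizes of the moves have these medians: 4.2 kcal/mol for a barrier, 0.6 kcal/mol for a gap; for eight of ten gaps the move is 1.0 kcal/mol or less; where the gap is called in electronic energy, in 12 pairs, the order holds in free energy in 8, turns in none and is too close to call in 4; this pair is among those counted.

With a further pair of the class in view, the gap in electronic energy carries over to free energy as it is, within 1.0 kcal/mol in eight cases of ten; a single barrier is another matter: its median move, 4.2 kcal/mol, is at least twice the gap's, 0.6 kcal/mol; how true the harmonic treatment is lies outside these numbers.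

The gap of this pair moves by 1.4 kcal/mol, which lies beyond the 1.0 kcal/mol that covers eight cases of ten; the pair's order, called in electronic energy, comes too close to call in free energy.

How often such an estimate holds was counted on some computed cases of the class; for further cases it may hold less often.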